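What barrier does the step `O=[CH:4][CH2:7]O.C[CH:2](C)O>>C[C:2](C)(O)[CH:4]=O.O[CH3:7]` have in two kinds of calculation on one set of geometries, and what does it leave to allow for on a next step of its class? The groups at the reacting atoms can be read off the drawing. In `O=[CH:4][CH2:7]O`, C4 is the aldehyde carbon, carrying the doubly bonded oxygen and one hydrogen, and C7, bonded to it, is a methylene carbon carrying a hydroxyl group. In `C[CH:2](C)O`, a secondary alcohol, C2 is the central carbon, carrying two methyl groups, a hydroxyl group and the hydrogen H2. A carbon-carbon bond forms, a carbon-hydrogen bond forms, a carbon-carbon bond breaks and a carbon-hydrogen bond breaks: this step and the other members of its class, steps that start from two molecules, taken from a public data set and computed anew, share this pattern of bonds. The class takes in which changing bonds share an atom and leaves out all else in a structure; in size the members go up to 10 non-hydrogen atoms. The C2-H2 bond breaks and the C7-C4 bond breaks, while the H2-C7 bond forms and the C2-C4 bond forms. At the saddle point the reacting atoms C2, H2, C7 and C4 make up a ring of four atoms, with H2 bridging C2 and C7 and C4 bridging C7 and C2. New in `C[C:2](C)(O)[CH:4]=O` is the C2-C4 bond: C2 now bears the aldehyde group in place of H2. New in `[CH3:7]O`, methanol, is the H2-C7 bond: C7 now bears three hydrogens beside its hydroxyl group. Electronic energies in the gas phase, barriers from the separated molecules; both levels on geometries from B3LYP-D3(BJ)/def2-SVP. From B3LYP-D3(BJ)/def2-SVP to ωB97M-V/def2-TZVP this step's barrier goes from 68.7 kcal/mol to 76.1 kcal/mol: by +7.4 kcal/mol. Over 86 steps of the class, computed alike, that change has a median of +5.7 kcal/mol; its middle eight tenths run from +4.0 kcal/mol to +8.3 kcal/mol: this step lies inside that span. The barrier at B3LYP-D3(BJ)/def2-SVP with the class's median added came within 2.6 kcal/mol of the barrier at ωB97M-V/def2-TZVP in eight of ten or more of these steps: allow for as much on a next step of the class. With nothing added this step's barriers at B3LYP-D3(BJ)/def2-SVP and at ωB97M-V/def2-TZVP lie 7.4 kcal/mol apart; with the median added the sum reads 74.4 kcal/mol and misses by 1.7 kcal/mol: within the allowance. This step is itself among the 86 steps counted.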